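In the reactant `COc1cc[c:5]([O:8]/[C:9](C(F)(F)F)=[N:2]/C)cc1`, a trifluoromethyl group sits on C9, a methyl group sits on N2, and a benzene ring is attached through its carbon C5 to O8. The product is `COc1cc[c:5]([N:2](C)[C:9](C(F)(F)F)=[O:8])cc1`. The step drawn here, read from left to right, is a Chapman rearrangement.

The two molecules are isomers. The reactant is an aryl imidate: C9 is joined to O8 by a single bond and to N2 by a double bond, and O8 links C9 to the ring. Its six-membered ring bears two oxygen atoms, O8 at C5 and the oxygen of a methoxy group on the ring carbon opposite C5. C5 itself carries no hydrogen, and each of its two ring neighbours carries one. The product is an amide: C9 is the carbonyl carbon, O8 is the carbonyl oxygen, and N2 bears three carbon substituents, namely the methyl carbon, C9 and C5. The new bond on the product side is C5-N2, which joins the ring directly to nitrogen. The bond that is gone is C5-O8, so the ring carbon C5 passes from O8 to N2. O8-C9 rises to a double bond, and C9-N2 drops to a single bond. O8 has two carbon neighbours in the reactant, C5 and C9, and one in the product, C9. N2 has two carbon neighbours in the reactant, and the ring carbon C5 is its third in the product.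

By reaction energy is meant the difference between the reactant and the product, each at its lowest located minimum; both levels are run on one set of geometries, from B3LYP-D3(BJ)/def2-SVP; the energies are electronic, in the gas phase. This step's reaction energy reads -20.3 kcal/mol at B3LYP/def2-SVP and -22.6 kcal/mol at B3LYP-D3(BJ)/def2-SVP: a shift of -2.3 kcal/mol. For this class (151 counted steps), the median shift is -2.4 kcal/mol and eight of ten fall between -3.4 kcal/mol and -1.7 kcal/mol; this step is among those counted and lies inside that span. For a further step of this class, the reaction energy at B3LYP-D3(BJ)/def2-SVP is estimated as the one at B3LYP/def2-SVP less 2.4 kcal/mol, give or take 1.0 kcal/mol (how far that span reaches from its median); it is the shift's spread that the margin measures: how near either level comes to the true value is another matter. Worked on this step, -20.3 kcal/mol less 2.4 kcal/mol makes -22.7 kcal/mol, against -22.6 kcal/mol at B3LYP-D3(BJ)/def2-SVP; the two values lie 0.1 kcal/mol apart, inside the margin.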